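Question: what is the barrier of the step `C[S:5]C.C[CH:9](C)[Cl:8]>>C[S+:5](C)[CH:9](C)C.[Cl-:8]`, and how far does its value depend on what is counted? On the left, S5 is bonded to two methyl groups, and C9 carries two methyl groups, one hydrogen and Cl8. On the right, S5 carries a formal positive charge and three carbon groups, and Cl8 stands alone as a chloride anion. So S5-C9 forms and C9-Cl8 breaks.

As drawn, from left to right, this step is a bimolecular alkylation of a sulfide by an alkyl halide to a sulfonium salt.

The forecaster reasoned that S5 would attack C9 from the side opposite Cl8. It expected the two methyl groups on C9 to make that approach costly. It reasoned that sulfur would be a moderately good nucleophile and that chloride would be an acceptable but not excellent leaving group. The forecaster expected a barrier above that of the corresponding primary chloride. The forecaster reasoned that the carbon-chlorine bond lost would be stronger than the carbon-sulfur bond formed. It expected the separated ions to lie above the separated neutral molecules.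

Turning to the numbers, energies are given in electronic energy at ωB97M-V/def2-TZVP//B3LYP-D3(BJ)/ma-def2-SVP (with p functions on hydrogen) in a conductor-like polarizable continuum model of acetonitrile, unless something else is named, and a barrier is counted from the separated molecules; the geometries were optimised in that medium too. The calculation arrives at a 22.8 kcal/mol barrier in electronic energy above the separated molecules at ωB97M-V/def2-TZVP//B3LYP-D3(BJ)/ma-def2-SVP (with p functions on hydrogen) in a conductor-like polarizable continuum model of acetonitrile. On the height of this climb, the blind forecast of 28.0 kcal/mol for the barrier in electronic energy above the separated molecules at ωB97M-V/def2-TZVP//B3LYP-D3(BJ)/ma-def2-SVP (with p functions on hydrogen) in a conductor-like polarizable continuum model of acetonitrile lies 5.2 kcal/mol over the calculated value.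

The same saddle point carries other numbers, depending on the kind of energy. The vibrational ground-state term comes in next and leads to a 22.4 kcal/mol barrier in electronic energy with zero-point energy above the separated molecules at ωB97M-V/def2-TZVP//B3LYP-D3(BJ)/ma-def2-SVP (with p functions on hydrogen) in a conductor-like polarizable continuum model of acetonitrile. Going from electronic energy to electronic energy with zero-point energy at B3LYP-D3(BJ)/ma-def2-SVP (with p functions on hydrogen) in a conductor-like polarizable continuum model of acetonitrile moves the barrier, counted from the separated molecules, by 0.4 kcal/mol, which counts as about the same.

The enthalpy of activation is the enthalpy difference between the saddle point and the separated molecules, the electronic difference with zero-point and thermal terms included. For this step that quantity is a 22.9 kcal/mol barrier in enthalpy above the separated molecules at ωB97M-V/def2-TZVP//B3LYP-D3(BJ)/ma-def2-SVP (with p functions on hydrogen) in a conductor-like polarizable continuum model of acetonitrile. Going from electronic energy to enthalpy at B3LYP-D3(BJ)/ma-def2-SVP (with p functions on hydrogen) in a conductor-like polarizable continuum model of acetonitrile moves the barrier, counted from the separated molecules, by 0.1 kcal/mol, which counts as about the same.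

Free energy comes next, with a 31.8 kcal/mol barrier in free energy (harmonic, 1 atm) above the separated molecules at ωB97M-V/def2-TZVP//B3LYP-D3(BJ)/ma-def2-SVP (with p functions on hydrogen) in a conductor-like polarizable continuum model of acetonitrile. Going from electronic energy to free energy (harmonic, 1 atm) at B3LYP-D3(BJ)/ma-def2-SVP (with p functions on hydrogen) in a conductor-like polarizable continuum model of acetonitrile raises the barrier, counted from the separated molecules, by 9.0 kcal/mol. A different treatment of the low modes leads to a 33.0 kcal/mol barrier in free energy (low modes after Grimme, 1 atm) above the separated molecules at ωB97M-V/def2-TZVP//B3LYP-D3(BJ)/ma-def2-SVP (with p functions on hydrogen) in a conductor-like polarizable continuum model of acetonitrile. Moving the standard state gives a 29.9 kcal/mol barrier in free energy (harmonic, 1 M) above the separated molecules at ωB97M-V/def2-TZVP//B3LYP-D3(BJ)/ma-def2-SVP (with p functions on hydrogen) in a conductor-like polarizable continuum model of acetonitrile on the harmonic route. On the route with treated low modes, the same move gives a 31.1 kcal/mol barrier in free energy (low modes after Grimme, 1 M) above the separated molecules at ωB97M-V/def2-TZVP//B3LYP-D3(BJ)/ma-def2-SVP (with p functions on hydrogen) in a conductor-like polarizable continuum model of acetonitrile.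

The functional is the next thing to vary, with the structures kept. On the geometries optimised at B3LYP-D3(BJ)/ma-def2-SVP (with p functions on hydrogen), the saddle point's and those of the minima on both sides, the barrier in electronic energy above the separated molecules in a conductor-like polarizable continuum model of acetonitrile comes to 13.7 kcal/mol at B3LYP-D3(BJ)/ma-def2-SVP (with p functions on hydrogen), 23.7 kcal/mol at M06-2X/def2-TZVP, 20.7 kcal/mol at PBE0-D3(BJ)/def2-TZVP, 23.0 kcal/mol at ωB97X-D/def2-TZVP and 22.8 kcal/mol at ωB97M-V/def2-TZVP.

The surrounding medium comes last. Going from the gas phase to a conductor-like polarizable continuum model of dichloromethane at B3LYP-D3(BJ)/ma-def2-SVP (with p functions on hydrogen), both on the geometries optimised in a conductor-like polarizable continuum model of acetonitrile, in electronic energy, lowers the barrier, counted from the separated molecules, by 9.9 kcal/mol. Going from the gas phase to a conductor-like polarizable continuum model of acetonitrile at B3LYP-D3(BJ)/ma-def2-SVP (with p functions on hydrogen), both on the geometries optimised in a conductor-like polarizable continuum model of acetonitrile, in electronic energy, lowers the barrier, counted from the separated molecules, by 11.2 kcal/mol. Going from the gas phase to a conductor-like polarizable continuum model of water at B3LYP-D3(BJ)/ma-def2-SVP (with p functions on hydrogen), both on the geometries optimised in a conductor-like polarizable continuum model of acetonitrile, in electronic energy, lowers the barrier, counted from the separated molecules, by 11.4 kcal/mol.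

What remains is where the step leads. The path ends with a reaction energy in electronic energy between the minima at the two ends of the path at ωB97M-V/def2-TZVP//B3LYP-D3(BJ)/ma-def2-SVP (with p functions on hydrogen) in a conductor-like polarizable continuum model of acetonitrile that comes to -5.0 kcal/mol. The same two minima also give a reaction energy in electronic energy between the minima at the two ends of the path at B3LYP-D3(BJ)/ma-def2-SVP (with p functions on hydrogen) in a conductor-like polarizable continuum model of acetonitrile that comes to -8.4 kcal/mol. The two sides show a reaction energy in electronic energy between the separate, relaxed molecules of the two sides at ωB97M-V/def2-TZVP//B3LYP-D3(BJ)/ma-def2-SVP (with p functions on hydrogen) in a conductor-like polarizable continuum model of acetonitrile that comes to -0.6 kcal/mol. The blind forecast of 6.0 kcal/mol for the reaction energy in electronic energy between the separate, relaxed molecules of the two sides at ωB97M-V/def2-TZVP//B3LYP-D3(BJ)/ma-def2-SVP (with p functions on hydrogen) in a conductor-like polarizable continuum model of acetonitrile lies 6.6 kcal/mol over the calculated value.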